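Note to self, read the drawing before anything else: `CC(C)[CH:3]=[C:8]=O.Fc1cc(F)cc([CH:2]=[O:9])c1>>CC(C)[C@@H:3]1[C:8](=O)[O:9][C@H:2]1c1cc(F)cc(F)c1`. C3 carries an isopropyl group and one hydrogen, and it is double-bonded to C8, which has a terminal oxygen. C2 carries one hydrogen and a phenyl ring with a fluorine on each meta position, and it is double-bonded to O9. Two bonds form, C3-C2 and C8-O9. C3-C8 drops to a single bond, and C2-O9 drops to a single bond. The product is drawn with a four-membered ring. As drawn, from left to right, this step is a [2+2] cycloaddition of a ketene with a carbonyl compound to a beta-lactone.

How high should the climb be, going by the structures alone? The forecaster reasoned that the isopropyl group would make C3 less nucleophilic, and that this would raise the barrier somewhat. The two fluorines should make the aldehyde carbonyl more electron poor, and that should partly compensate. The forecaster assumed that the polarised transition structure would get no help from a catalyst or solvent. The forecaster reasoned that trading two pi bonds for two new sigma bonds would release energy. It expected the four-membered ring to give part of that back.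

For the numbers, what follows is electronic energy at ωB97M-V/def2-TZVP on geometries from B3LYP-D3(BJ)/def2-SVP in the gas phase wherever nothing else is named, with each barrier counted from the separated molecules. The calculation finds a barrier in electronic energy above the separated molecules at ωB97M-V/def2-TZVP//B3LYP-D3(BJ)/def2-SVP in the gas phase that comes to 22.5 kcal/mol. Concerning the barrier, the blind forecast of 30.0 kcal/mol for the barrier in electronic energy above the separated molecules at ωB97M-V/def2-TZVP//B3LYP-D3(BJ)/def2-SVP in the gas phase came out 7.5 kcal/mol too high.

That is one answer to how high the barrier is; the same saddle point has others. Zero-point energy is the vibrational energy a molecule keeps even at absolute zero. With that term included, the step shows a barrier in electronic energy with zero-point energy above the separated molecules at ωB97M-V/def2-TZVP//B3LYP-D3(BJ)/def2-SVP in the gas phase that comes to 23.8 kcal/mol. Next in line is a barrier in enthalpy above the separated molecules at ωB97M-V/def2-TZVP//B3LYP-D3(BJ)/def2-SVP in the gas phase that comes to 23.4 kcal/mol. Going from electronic energy to enthalpy at B3LYP-D3(BJ)/def2-SVP in the gas phase moves the barrier, counted from the separated molecules, by 0.9 kcal/mol, which counts as about the same. After that comes a barrier in free energy (harmonic, 1 atm) above the separated molecules at ωB97M-V/def2-TZVP//B3LYP-D3(BJ)/def2-SVP in the gas phase that comes to 35.8 kcal/mol. Going from electronic energy to free energy (harmonic, 1 atm) at B3LYP-D3(BJ)/def2-SVP in the gas phase raises the barrier, counted from the separated molecules, by 13.2 kcal/mol. The low-mode treatment gives a barrier in free energy (low modes after Grimme, 1 atm) above the separated molecules at ωB97M-V/def2-TZVP//B3LYP-D3(BJ)/def2-SVP in the gas phase that comes to 37.4 kcal/mol. The standard state comes last, with a barrier in free energy (harmonic, 1 M) above the separated molecules at ωB97M-V/def2-TZVP//B3LYP-D3(BJ)/def2-SVP in the gas phase that comes to 33.9 kcal/mol and a barrier in free energy (low modes after Grimme, 1 M) above the separated molecules at ωB97M-V/def2-TZVP//B3LYP-D3(BJ)/def2-SVP in the gas phase that comes to 35.5 kcal/mol.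

All of these count from the separated molecules. Where else can the count start? Here the calculation has a barrier in electronic energy above the complex of the two partners at ωB97M-V/def2-TZVP//B3LYP-D3(BJ)/def2-SVP in the gas phase that comes to 27.5 kcal/mol. The same minimum also gives a barrier in electronic energy with zero-point energy above the complex of the two partners at ωB97M-V/def2-TZVP//B3LYP-D3(BJ)/def2-SVP in the gas phase that comes to 28.2 kcal/mol and a barrier in enthalpy above the complex of the two partners at ωB97M-V/def2-TZVP//B3LYP-D3(BJ)/def2-SVP in the gas phase that comes to 27.0 kcal/mol. The free-energy pair from there is a barrier in free energy (harmonic, 1 atm) above the complex of the two partners at ωB97M-V/def2-TZVP//B3LYP-D3(BJ)/def2-SVP in the gas phase that comes to 30.5 kcal/mol and a barrier in free energy (harmonic, 1 M) above the complex of the two partners at ωB97M-V/def2-TZVP//B3LYP-D3(BJ)/def2-SVP in the gas phase that comes to 30.5 kcal/mol. With the low-mode treatment the pair is a barrier in free energy (low modes after Grimme, 1 atm) above the complex of the two partners at ωB97M-V/def2-TZVP//B3LYP-D3(BJ)/def2-SVP in the gas phase that comes to 29.5 kcal/mol and a barrier in free energy (low modes after Grimme, 1 M) above the complex of the two partners at ωB97M-V/def2-TZVP//B3LYP-D3(BJ)/def2-SVP in the gas phase that comes to 29.5 kcal/mol. How far apart do the two zeros lie? Counted from the complex of the two partners the barrier in electronic energy at B3LYP-D3(BJ)/def2-SVP in the gas phase is 6.6 kcal/mol higher than counted from the separated molecules. Keep basis-set superposition in mind: with a double-zeta basis, partners that sit close use each other's basis functions, so the complex and the saddle point both come out a few kcal/mol too low relative to the separated molecules.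

Now the end of the step. The step delivers a reaction energy in electronic energy between the separate, relaxed molecules of the two sides at ωB97M-V/def2-TZVP//B3LYP-D3(BJ)/def2-SVP in the gas phase that comes to -33.1 kcal/mol. The blind forecast of -21.0 kcal/mol for the reaction energy in electronic energy between the separate, relaxed molecules of the two sides at ωB97M-V/def2-TZVP//B3LYP-D3(BJ)/def2-SVP in the gas phase came out 12.1 kcal/mol too high. The path's ends show a reaction energy in electronic energy between the minima at the two ends of the path at ωB97M-V/def2-TZVP//B3LYP-D3(BJ)/def2-SVP in the gas phase that comes to -28.2 kcal/mol. Next comes a reaction energy in electronic energy between the minima at the two ends of the path at B3LYP-D3(BJ)/def2-SVP in the gas phase that comes to -25.1 kcal/mol.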